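`Fc1ccc(-c2cn[c:6]([N:3]=[N+:4]=[N-:8])[n:5]c2)cc1`

What can be read off before any energy is asked for? The pyrimidine ring carries an azide group on C6, and C6 stands between two ring nitrogens, one of them N5. The ring carbon opposite C6 bears a fluorophenyl group. The azide chain runs N3, N4, N8, with N3 on C6 and N8 at the free end. The reaction as drawn is `Fc1ccc(-c2cn[c:6]([N:3]=[N+:4]=[N-:8])[n:5]c2)cc1>>Fc1ccc(-c2cn[c:6]3[n:3][n:4][n:8][n:5]3c2)cc1`.

The free end of the chain has to reach the ring nitrogen: N5-N8 forms, and it is the one bond drawn as new. The product as drawn holds a five-membered ring of four nitrogens and one carbon, fused to the six-membered ring. As drawn, from left to right, this step is an azide-tetrazole ring closure.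

What has to be known next? The origin of the geometries, for one: the saddle point and the minima on both sides were optimised at B3LYP-D3(BJ)/def2-SVP in gas phase, and every other level is a single point on those geometries. How high is the saddle point, and how much does that height depend on the level chosen? How much does the energy between the two sides depend on it?

The level is B3LYP-D3(BJ)/def2-SVP in the gas phase and the energies are given in electronic energy, unless something else is named; a barrier is counted from the reactant at its lowest located minimum.

Start with the level that differs from the geometry's own in its basis set alone: set against B3LYP-D3(BJ)/def2-SVP, B3LYP-D3(BJ)/6-31G(d)//B3LYP-D3(BJ)/def2-SVP lowers the barrier, counted from the reactant at its lowest located minimum, by 2.9 kcal/mol, both in electronic energy in the gas phase. What does a different functional with a different basis set do? Here, set against B3LYP-D3(BJ)/def2-SVP, M06-2X/6-311+G(d,p)//B3LYP-D3(BJ)/def2-SVP raises the barrier, counted from the reactant at its lowest located minimum, by 1.8 kcal/mol, both in electronic energy in the gas phase. Keeping that functional and changing its basis set, set against B3LYP-D3(BJ)/def2-SVP, M06-2X/def2-TZVP//B3LYP-D3(BJ)/def2-SVP raises the barrier, counted from the reactant at its lowest located minimum, by 2.8 kcal/mol, both in electronic energy in the gas phase. Next comes a level that keeps the basis set of the geometry's own level: set against B3LYP-D3(BJ)/def2-SVP, PBE0-D3(BJ)/def2-SVP//B3LYP-D3(BJ)/def2-SVP moves the barrier, counted from the reactant at its lowest located minimum, by 0.2 kcal/mol, which counts as about the same, both in electronic energy in the gas phase. One level remains, and set against B3LYP-D3(BJ)/def2-SVP, ωB97X-D/6-311+G(d,p)//B3LYP-D3(BJ)/def2-SVP moves the barrier, counted from the reactant at its lowest located minimum, by 0.3 kcal/mol, which counts as about the same, both in electronic energy in the gas phase.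

Shifts alone leave the heights unstated. What, then, are the barriers themselves? On the geometries optimised at B3LYP-D3(BJ)/def2-SVP, the saddle point's and those of the minima on both sides, the barrier in electronic energy above the reactant at its lowest located minimum in the gas phase comes to 24.9 kcal/mol at B3LYP-D3(BJ)/def2-SVP, 22.0 kcal/mol at B3LYP-D3(BJ)/6-31G(d), 26.7 kcal/mol at M06-2X/6-311+G(d,p), 27.7 kcal/mol at M06-2X/def2-TZVP, 25.1 kcal/mol at PBE0-D3(BJ)/def2-SVP and 25.2 kcal/mol at ωB97X-D/6-311+G(d,p).

What separates the two sides of the step in energy? The calculation has a reaction energy in electronic energy between the separate, relaxed molecules of the two sides at B3LYP-D3(BJ)/def2-SVP in the gas phase that comes to 6.3 kcal/mol, and beside it stands a reaction energy in electronic energy between the separate, relaxed molecules of the two sides at B3LYP-D3(BJ)/6-31G(d)//B3LYP-D3(BJ)/def2-SVP in the gas phase that comes to 3.0 kcal/mol. Then come a reaction energy in electronic energy between the separate, relaxed molecules of the two sides at M06-2X/6-311+G(d,p)//B3LYP-D3(BJ)/def2-SVP in the gas phase that comes to 3.0 kcal/mol and a reaction energy in electronic energy between the separate, relaxed molecules of the two sides at M06-2X/def2-TZVP//B3LYP-D3(BJ)/def2-SVP in the gas phase that comes to 3.2 kcal/mol. The two further levels give a reaction energy in electronic energy between the separate, relaxed molecules of the two sides at PBE0-D3(BJ)/def2-SVP//B3LYP-D3(BJ)/def2-SVP in the gas phase that comes to 2.2 kcal/mol and a reaction energy in electronic energy between the separate, relaxed molecules of the two sides at ωB97X-D/6-311+G(d,p)//B3LYP-D3(BJ)/def2-SVP in the gas phase that comes to 2.2 kcal/mol.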